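Which way round does `[CH2-][N+]#CCC` add across `C=C=C`, and how high is the barrier each way?

Let us start with what the two ways have in common. Both begin from the same two molecules. In `CC[C:4]#[N+:3][CH2-:5]` the chain runs C4, N3, C5: C4 carries the ethyl group, N3 bears the formal positive charge, and C5 is a methylene end with the formal negative charge. In `C=[C:9]=[CH2:1]` C9 is the central carbon and C1 is one of the two methylene ends. Either way, C4 and C5 each bond to the partner molecule, two bonds form, N3-C4 drops from a triple to a double bond, and C1-C9 drops to a single bond. The remaining double bond at C9 stays as it is. Each product holds a five-membered ring with a methylene group outside the ring.

The fork lies in which carbon meets which. Call C4 the substituted carbon of the nitrogen-bearing molecule, C9 the substituted carbon of its partner, and C1 the unsubstituted carbon. On the substituted carbon at unsubstituted carbon path, C4-C1 and C5-C9 form, as drawn in `CC[C:4]#[N+:3][CH2-:5].C=[C:9]=[CH2:1]>>C=[C:9]1[CH2:5][N:3]=[C:4](CC)[CH2:1]1`, and the product is `C=[C:9]1[CH2:5][N:3]=[C:4](CC)[CH2:1]1`. On the substituted carbon at substituted carbon path, C4-C9 and C5-C1 form, as drawn in `CC[C:4]#[N+:3][CH2-:5].C=[C:9]=[CH2:1]>>C=[C:9]1[C:4](CC)=[N:3][CH2:5][CH2:1]1`, and the product is `C=C1CCN=C1CC`.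

That leaves three open questions. How far apart are the reacting carbons at each transition state? How high is each barrier? Does one new bond run ahead of its partner?

Take the geometries in turn. Following the two molecules inward, the calculation finds lengths of 2.52 Å for C4-C1 and 2.44 Å for C5-C9 at the transition state of the substituted carbon at unsubstituted carbon path. Along the rival route, the optimised structure has lengths of 2.38 Å for C4-C9 and 2.66 Å for C5-C1 at the transition state of the substituted carbon at substituted carbon path.

Now for the energies: unless the sentence names something else, read every energy as electronic energy at ωB97M-V/def2-TZVP on geometries from B3LYP-D3(BJ)/def2-SVP in the gas phase and every barrier as measured from the separated molecules. How high are the two barriers? In the calculation, from the substituted carbon at substituted carbon path to the substituted carbon at unsubstituted carbon path the barrier in electronic energy above the separated molecules at ωB97M-V/def2-TZVP//B3LYP-D3(BJ)/def2-SVP in the gas phase goes up by 1.2 kcal/mol, from 7.8 kcal/mol to 9.0 kcal/mol. The verdict of the calculation is that the substituted carbon at substituted carbon path is favoured over the substituted carbon at unsubstituted carbon path, of the paths computed.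

What, then, do the two transition states share, and where do they part? For the progress of a bond, by bond order is meant the Wiberg bond order in the IAO basis, at B3LYP-D3(BJ)/def2-SVP. Where do the transition states stand along their paths? Here the transition state is early in both paths. Comparing the new bonds overall, the two paths are about the same in the mean share of their change in bond order that the two forming bonds have made and the synchronicity, all at the transition state.

Now look at each pair of new bonds on its own. On length, C5-C9 at the transition state of the substituted carbon at unsubstituted carbon path, 2.44 Å, is shorter than C4-C1, 2.52 Å. On progress, C5-C9 and C4-C1 are about equally far along at the transition state of the substituted carbon at unsubstituted carbon path. The rival pair gets the same two questions. On length, C4-C9 at the transition state of the substituted carbon at substituted carbon path, 2.38 Å, is shorter than C5-C1, 2.66 Å. On progress, C4-C9 and C5-C1 are about equally far along at the transition state of the substituted carbon at substituted carbon path.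

How do the two products compare, each measured against the starting molecules? In the calculation, the reaction energy in electronic energy between the separate, relaxed molecules of the two sides at ωB97M-V/def2-TZVP//B3LYP-D3(BJ)/def2-SVP in the gas phase on the substituted carbon at substituted carbon path, -90.4 kcal/mol, is lower than that on the substituted carbon at unsubstituted carbon path, -88.3 kcal/mol.

One last question: how do the two barriers stand at the level used for the geometries? There, the barrier in electronic energy above the separated molecules at B3LYP-D3(BJ)/def2-SVP in the gas phase on the substituted carbon at substituted carbon path, 5.0 kcal/mol, is lower than that on the substituted carbon at unsubstituted carbon path, 6.3 kcal/mol.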